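In `[CH2:2]=[N+:1]=[N-:9].COC(=O)[C:8]#[C:6]C(F)(F)F>>COC(=O)[C:8]1=[C:6](C(F)(F)F)[CH2:2][N:1]=[N:9]1` two bonds have to be made, C2-C6 and N9-C8, and no bond has to be broken outright. Start with the left-hand partner, diazomethane, a chain of three heavy atoms: C2, N1 and N9. C2 is the methylene end, with two hydrogens and a double bond to N1. N1 is the middle atom and bears the formal plus charge, and N9 is the terminal nitrogen and bears the formal minus charge. N1-N9 is drawn as a double bond. The right-hand partner is an alkyne with a triple bond between C6 and C8. C8 carries the methyl ester group and C6 carries the trifluoromethyl group.

The drawn product tells which end goes where: C2 ends up on C6, the carbon with the trifluoromethyl group, and N9 ends up on C8, the carbon with the ester group. Walk round the product and the atoms come in the order C2, C6, C8, N9, N1, and back to C2: a five-membered ring. Now count what each old bond has to give up. C2-N1 drops to a single bond. C2 keeps its two hydrogens and becomes a saturated ring carbon. C6-C8 drops from a triple to a double bond, and C6 and C8 each take one new single bond in its place. N1-N9 is drawn double on both sides of the arrow. The formal charges on N1 and N9 are gone in the drawing of the product. The ester and trifluoromethyl groups come through untouched, each on one carbon of the ring's carbon-carbon double bond. Nothing is lost from either partner: every atom of both starting molecules stands in the product.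

At the transition state the reacting atoms form a ring of five atoms: C2, C6, C8, N9 and N1. How high is the pass into that ring?

Each number in a solvent rests on single points at the gas-phase geometries, in electronic energy at B3LYP-D3(BJ)/def2-SVP, and is set against the gas phase; the barrier is counted from the complex of the two partners; up to 0.5 kcal/mol counts as about the same. For this ring closure the calculation gives a barrier of 8.4 kcal/mol in the gas phase. Acetonitrile lowers the barrier by 2.5 kcal/mol in the conductor-like model and lowers it by 2.4 kcal/mol in SMD. Toluene lowers the barrier by 1.3 kcal/mol in the conductor-like model and lowers it by 0.9 kcal/mol in SMD. Acetonitrile leaves the barrier 1.2 kcal/mol below where toluene leaves it, both in the conductor-like model. Charges are IAO charges. The labelled atoms are the methylene carbon C2, the two nitrogens N1 and N9, and the two alkyne carbons C6 and C8, and at them C2-C6 and N9-C8 form, C2-N1 drops to a single bond and C6-C8 drops to a double bond, with N1-N9 drawn double on both sides. Signs aside, the labelled atoms bear 0.16 e less charge at the transition state than at the reactant end of the path. Of every 100 steps computed alike whose labelled atoms bear over 0.10 e less charge, signs aside, at the transition state, acetonitrile in the conductor-like model lowers the barrier in 31, leaves it about the same in 36 and raises it in 33: this step is one of the 31 with the lower barrier; in SMD acetonitrile lowers this step's barrier.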